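How do I get from the left side to the right side of `C[C:5](C)=[CH:7][CH:8](O)[NH:4]C>>C[C:5](C)(/[CH:7]=[CH:8]/O)[NH:4]C`, and how far apart do two kinds of calculation put the barrier of this step?

One bond has to be made, C5-N4, and one has to be broken, N4-C8. What is called its class here: steps of two public data sets, computed anew, whose bonds form, break and change in order between the same elements and in the same pattern as this one's.

Start with the reactant, an open-chain hemiaminal. C8 carries a hydroxyl group, a hydrogen and the nitrogen N4, and its fourth bond goes to C7. N4 is a secondary amine nitrogen: beside its bond to C8 it bears one methyl group and one hydrogen. C7 bears one hydrogen and is doubly bonded to C5, the other end of the alkene, which carries two methyl groups and no hydrogen.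

Now read the change along that chain. The nitrogen goes from C8 to C5, the carbon two bonds away, and it takes its methyl group and its hydrogen with it. C5-C7 drops to a single bond, and C8-C7 rises to a double bond. The hydroxyl group stays on C8, and each hydrogen stays on the atom that bears it in the reactant. At the saddle point, the reacting atoms N4, C5, C7 and C8 form a ring of four atoms.

The product is an open-chain enol. C5 now bears N4, C7 and its two methyl groups, and the new double bond between C7 and C8, drawn trans, carries the hydroxyl group at C8.

Gas phase, electronic energies, barriers from the minimum at the reactant end of the path; the geometries come from B3LYP-D3(BJ)/def2-SVP. From M06-2X/def2-TZVP to ωB97M-V/def2-TZVP this step's barrier goes from 66.2 kcal/mol to 64.7 kcal/mol: by -1.5 kcal/mol. For that change the class's median is -1.5 kcal/mol over 181 steps computed alike; eight of ten lie between -2.2 kcal/mol and -0.9 kcal/mol; this step lies inside that span. Add the class's median to a barrier at M06-2X/def2-TZVP: in eight of ten or more of these steps the sum lay within 0.7 kcal/mol of the barrier at ωB97M-V/def2-TZVP; on a next step of the class allow for as much. For this step too the sum came within the allowance: 64.7 kcal/mol, 0.0 kcal/mol from its barrier at ωB97M-V/def2-TZVP; without the median added the miss is 1.5 kcal/mol; this step is itself among the 181 steps counted.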